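Which bonds change in the step `C1CC(/[CH:8]=[CH:7]\[CH2:6][N:5]=[N+:3]=[N-:9])C1>>C1CC([C@@H:8]([N:9]=[N+:3]=[N-:5])[CH:7]=[CH2:6])C1`, and what sits at its reacting atoms? The reactant, `[N-:9]=[N+:3]=[N:5][CH2:6]/[CH:7]=[CH:8]\C1CCC1`, is a cis-disubstituted alkene: C8 carries a cyclobutyl group and one hydrogen, C7 carries one hydrogen and the methylene carbon C6, and C6 carries the azide through N5, with N3 as the central nitrogen and N9 as the terminal one. The product, `[CH2:6]=[CH:7][C@H:8]([N:9]=[N+:3]=[N-:5])C1CCC1`, has its azide on C8, bound through N9, with N3 central and N5 terminal; C8 also carries the cyclobutyl group, one hydrogen and a vinyl group made up of C7 and C6. As drawn, from left to right, this step is a [3,3]-sigmatropic shift of an allylic azide (Winstein rearrangement). N9-C8 is the new bond on the product side, and N5-C6 breaks. C7-C8 drops to a single bond, and C6-C7 rises to a double bond. C6 becomes the methylene end of the vinyl group, bonded to no nitrogen. The formal negative charge is drawn on N9 in the reactant and on N5 in the product. In the product C8 bears four different substituents and is a stereocentre, drawn as a single configuration. Only the level of the energy changes: the geometries are those of B3LYP-D3(BJ)/def2-SVP; the energies are electronic, in the gas phase; by reaction energy is meant the difference between the reactant and the product, each at its lowest located minimum. The reaction energy of this step is -0.5 kcal/mol at M06-2X/def2-TZVP, -0.6 kcal/mol at ωB97M-V/def2-TZVP; the shift is -0.1 kcal/mol. Over 108 counted steps of this class, shifts run from -1.0 kcal/mol to -0.1 kcal/mol in eight cases of ten, with a median of -0.7 kcal/mol; among those counted, this step lies at the upper end of that span. With a further step of this class in hand, the estimate of the reaction energy at ωB97M-V/def2-TZVP is the value at M06-2X/def2-TZVP less 0.7 kcal/mol, give or take 0.6 kcal/mol, that span's farthest reach from its median; such a margin covers the move from one level to the other and says nothing of the error left at the second. Applied to this step, the rule turns -0.5 kcal/mol into -1.2 kcal/mol (less 0.7 kcal/mol); at ωB97M-V/def2-TZVP the calculation gives -0.6 kcal/mol; 0.6 kcal/mol apart, inside the margin.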